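At the reactant end of the path stands a four-membered ring, `CC(=O)O[C:9]1=[CH:8][C:1](=O)[C@H:4]1C`. Its four atoms are all carbon. C1 carries the carbonyl oxygen, C8 carries one hydrogen, C9 carries the acetoxy group through an oxygen, and C4 carries one hydrogen and the methyl group. As drawn, C8-C9 is the double bond of the ring, and C1-C8, C1-C4 and C9-C4 are its three single bonds. C8 lies between C1 and C9, and C4 closes the ring between the same two atoms, so C1 and C9 are each bonded to both C4 and C8. C4 is the one stereocentre. Neither side of the reaction bears a formal charge.

The reaction as drawn is `CC(=O)O[C:9]1=[CH:8][C:1](=O)[C@H:4]1C>>CC(=O)O/[C:9]([CH:8]=[C:1]=O)=[CH:4]\C`. As drawn, from left to right, this step is an electrocyclic ring opening of a cyclobutenone to a vinylketene.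

Setting the two sides against each other gives the changes. C1-C4 breaks, so the ring is lost. C9-C4 rises to a double bond. C1-C8 rises to a double bond as well. C8-C9 drops to a single bond. Of the four bonds of the ring, one breaks and three change their drawn order. The open chain of the product runs from the methyl group through C4, C9 and C8 to C1, and C1 has two double bonds, one to C8 and one to the oxygen. The acetoxy group stays on C9, the methyl group stays on C4, and the carbonyl oxygen stays on C1. The drawing gives the bonds and leaves the energies open.

Here the level is B3LYP-D3(BJ)/def2-SVP in the gas phase, energies are told in electronic energy and a barrier is measured from the minimum at the reactant end of the path, save where something else is named. The bond orders are of Wiberg's kind, in the IAO basis. Along the path the bonds change in one stage.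

The bond to look at is C1-C4, the ring bond that breaks. 5% into the stretch of the path in which the bonds change, the electronic energy at B3LYP-D3(BJ)/def2-SVP in the gas phase stands at 10.2 kcal/mol above the minimum at the reactant end of the path; C1-C4 is 1.67 Å long (bond order 0.84).

Where on the path does the transition state lie? The transition state lies at 52% of the stretch of the path in which the bonds change. How high is the barrier at that transition state? The calculation gives a barrier that comes to 23.0 kcal/mol above the minimum at the reactant end of the path, in electronic energy at B3LYP-D3(BJ)/def2-SVP in the gas phase. Beside it stands a barrier that comes to 26.6 kcal/mol above the minimum at the reactant end of the path, in electronic energy at ωB97M-V/def2-TZVP//B3LYP-D3(BJ)/def2-SVP in the gas phase. How far has the bond change come at the transition state? Judged by how far the bond change has come at the transition state, 56% (under 40% early, over 60% late), the transition state is central; the per cent of the stretch says where it lies on the way, which is another measure. At what point of the path has the breaking bond made half of its change? C1-C4 has made half of its change by 48% of the stretch of the path in which the bonds change.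

C1-C4 remains the bond to look at on the far side of the barrier. 74% into the stretch of the path in which the bonds change, the electronic energy at B3LYP-D3(BJ)/def2-SVP in the gas phase stands at 18.1 kcal/mol above the minimum at the reactant end of the path; C1-C4 is 2.34 Å long (bond order 0.18). At 74% of that stretch the path is not yet at its end: the energy there lies 18.0 kcal/mol above the minimum at the product end of the path. The balance of the step is a 0.1 kcal/mol reaction energy between the minima at the two ends of the path, in electronic energy at B3LYP-D3(BJ)/def2-SVP in the gas phase.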